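`C[O:1][C:8][O:2]C.O=C1OC[CH:6]=[CH:9]1`

Before any figure is quoted, which bonds have to change? C8-C9 forms and C8-C6 forms, both in the same step. The partners are `C[O:1][C:8][O:2]C`, whose C8 carries the two methoxy oxygens O1 and O2, and the five-membered lactone `O=C1OC[CH:6]=[CH:9]1`, whose ring double bond joins C6 and C9. C9-C6 drops to a single bond. The product `C[O:1][C@@:8]1([O:2]C)[C@H:9]2C(=O)OC[C@@H:6]12` therefore holds a new three-membered ring made of C8, C9 and C6, fused to the lactone.

There is one saddle point to cross. How high does it lie, and what has to be fixed before that question has a single answer? A convention comes first: the level is ωB97M-V/def2-TZVP//B3LYP-D3(BJ)/def2-SVP in the gas phase and the energies are given in electronic energy, unless something else is named; a barrier is counted from the separated molecules. Within that convention the calculation finds a barrier of 10.8 kcal/mol in electronic energy above the separated molecules at ωB97M-V/def2-TZVP//B3LYP-D3(BJ)/def2-SVP in the gas phase.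

That is the bare electronic figure. What does the kind of energy do to it? Zero-point energy is the vibrational energy that a molecule keeps even in its lowest state, and it differs between the saddle point and the reactants. With it included, the same saddle point shows a barrier of 12.2 kcal/mol in electronic energy with zero-point energy above the separated molecules at ωB97M-V/def2-TZVP//B3LYP-D3(BJ)/def2-SVP in the gas phase. The next kind is enthalpy, for which the computed value is a barrier of 11.8 kcal/mol in enthalpy above the separated molecules at ωB97M-V/def2-TZVP//B3LYP-D3(BJ)/def2-SVP in the gas phase. And free energy? Here the step has a barrier of 24.5 kcal/mol in free energy (harmonic, 1 atm) above the separated molecules at ωB97M-V/def2-TZVP//B3LYP-D3(BJ)/def2-SVP in the gas phase. As a shift, going from electronic energy to free energy (harmonic, 1 atm) at B3LYP-D3(BJ)/def2-SVP in the gas phase raises the barrier, counted from the separated molecules, by 13.7 kcal/mol. How are the low modes handled? With the other treatment one obtains a barrier of 25.1 kcal/mol in free energy (low modes after Grimme, 1 atm) above the separated molecules at ωB97M-V/def2-TZVP//B3LYP-D3(BJ)/def2-SVP in the gas phase.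

Now the level of theory, with the geometries kept as they are. What does each level make of the same structures? Side by side, the barrier in electronic energy above the separated molecules in the gas phase, always with the saddle point and the minima on both sides as optimised at B3LYP-D3(BJ)/def2-SVP, comes to 2.8 kcal/mol at B3LYP-D3(BJ)/def2-SVP, 7.3 kcal/mol at M06-2X/6-311+G(d,p), 8.8 kcal/mol at M06-2X/def2-TZVP, 5.0 kcal/mol at PBE0-D3(BJ)/def2-TZVP and 10.8 kcal/mol at ωB97M-V/def2-TZVP. Against the level of the geometry itself, in electronic energy in the gas phase, the change from B3LYP-D3(BJ)/def2-SVP to PBE0-D3(BJ)/def2-TZVP//B3LYP-D3(BJ)/def2-SVP raises the barrier, counted from the separated molecules, by 2.2 kcal/mol. For the first of the two basis sets paired with the next functional, in electronic energy in the gas phase, the change from B3LYP-D3(BJ)/def2-SVP to M06-2X/6-311+G(d,p)//B3LYP-D3(BJ)/def2-SVP raises the barrier, counted from the separated molecules, by 4.5 kcal/mol. For the second, in electronic energy in the gas phase, the change from B3LYP-D3(BJ)/def2-SVP to M06-2X/def2-TZVP//B3LYP-D3(BJ)/def2-SVP raises the barrier, counted from the separated molecules, by 6.1 kcal/mol.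

One choice remains open, the standard state. Which figure belongs to the other one? With it, the calculation arrives at a barrier of 23.2 kcal/mol in free energy (low modes after Grimme, 1 M) above the separated molecules at ωB97M-V/def2-TZVP//B3LYP-D3(BJ)/def2-SVP in the gas phase.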